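`[H]/N=[CH:9]/[C:5](C)=[C:8](/C)[O:3]N`

Which bonds have to be made and broken among C9, C5, C8 and O3 in `[H]/N=[CH:9]/[C:5](C)=[C:8](/C)[O:3]N>>C[C:8]#[C:5]C.[H]/N=[CH:9]/[O:3]N`?

The steps of one class all share one pattern of changing bonds between the same elements; in this step a carbon-oxygen bond forms, a carbon-carbon bond breaks, a carbon-oxygen bond breaks and a carbon-carbon double bond becomes a triple bond; the members are steps that start from one molecule, taken from a public data set and computed anew. In the steps of one class the same bonds change and the same ones share an atom; the members have at most 10 non-hydrogen atoms.

What is the starting molecule? It is an open chain with no ring, and no formal charge stands on any atom as drawn. At one end is an imine: C9 carries one hydrogen and a double bond to a nitrogen that bears a hydrogen of its own. C9 is joined to C5, and C5 is joined by a double bond to C8. C5 and C8 each carry a methyl group and no hydrogen. C8 also carries O3, and O3 carries an amino group.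

Which bonds change, and between which atoms? C5-C9 breaks and C8-O3 breaks. C9-O3 forms, and C8-C5 rises to a triple bond. At the saddle point the reacting atoms C9, C5, C8 and O3 form a ring of four atoms.

What comes out? Two molecules. One is an alkyne, whose new triple bond joins C8 and C5, each now bearing a methyl group and nothing else. The other has the new C9-O3 bond: C9 bears its hydrogen, the imine nitrogen and O3, and O3 stands between C9 and the amino group.

The two barriers told here count from the minimum at the reactant end of the path; in this class one molecule passes through the saddle point; all at B3LYP-D3(BJ)/def2-SVP, geometries and harmonic frequencies too, as an ideal gas at 298.15 K and 1 atm. To the electronic barrier are added the changes in zero-point energy and thermal enthalpy and the entropy term, which is minus the temperature times the change in entropy. This step's barrier is 87.7 kcal/mol in electronic energy and 84.8 kcal/mol in free energy: a correction of -2.9 kcal/mol. 78 of this class's steps give a median correction of -3.0 kcal/mol; their middle four fifths span -4.5 kcal/mol to -2.0 kcal/mol; the step told here lies inside that range. An estimate for a further step of the class: its electronic barrier with 3.0 kcal/mol taken off, give or take 1.5 kcal/mol; at least four counted steps in five bear that out. Here: 87.7 kcal/mol less 3.0 kcal/mol leaves 84.7 kcal/mol, against 84.8 kcal/mol computed: 0.1 kcal/mol apart, inside the margin.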